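`Br[C:3]#[N+:1][O-:7].C/[CH:6]=[CH:4]/c1ccccc1Cl`

I have to make C3-C4 and O7-C6 in `Br[C:3]#[N+:1][O-:7].C/[CH:6]=[CH:4]/c1ccccc1Cl>>C[C@@H:6]1[O:7][N:1]=[C:3](Br)[C@H:4]1c1ccccc1Cl`. C4-C6 drops to a single bond. C3-N1 is drawn triple on the left and double on the right. The new ring holds five atoms: C3, C4, C6, O7 and N1. Bromine stays on C3, the chlorophenyl group on C4, the methyl group on C6. As drawn, from left to right, this step is a 1,3-dipolar cycloaddition of a nitrile oxide to an alkene.

I commit to that picture of the step and turn to its saddle point. How high is it? Which kind of energy do I quote? From which zero do I count? I take these one at a time.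

What follows is electronic energy at ωB97M-V/def2-TZVP on geometries from B3LYP-D3(BJ)/def2-SVP in the gas phase, with each barrier counted from the separated molecules, wherever nothing else is named. The saddle point stands at a barrier of 8.2 kcal/mol above the separated molecules, in electronic energy at ωB97M-V/def2-TZVP//B3LYP-D3(BJ)/def2-SVP in the gas phase.

Now I go through the kinds of energy. With zero-point energy, I write down a barrier of 8.7 kcal/mol above the separated molecules, in electronic energy with zero-point energy at ωB97M-V/def2-TZVP//B3LYP-D3(BJ)/def2-SVP in the gas phase. Enthalpy comes next, with a barrier of 8.0 kcal/mol above the separated molecules, in enthalpy at ωB97M-V/def2-TZVP//B3LYP-D3(BJ)/def2-SVP in the gas phase. Free energy is the next kind, and there I note a barrier of 21.0 kcal/mol above the separated molecules, in free energy (harmonic, 1 atm) at ωB97M-V/def2-TZVP//B3LYP-D3(BJ)/def2-SVP in the gas phase. I treat the low modes next and get a barrier of 21.5 kcal/mol above the separated molecules, in free energy (low modes after Grimme, 1 atm) at ωB97M-V/def2-TZVP//B3LYP-D3(BJ)/def2-SVP in the gas phase.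

One choice remains here. The standard state of a free energy for dissolved species is the reference concentration at which every species is taken to stand. On that footing, I have a barrier of 19.1 kcal/mol above the separated molecules, in free energy (harmonic, 1 M) at ωB97M-V/def2-TZVP//B3LYP-D3(BJ)/def2-SVP in the gas phase. With the low modes treated in the same way, I have a barrier of 19.6 kcal/mol above the separated molecules, in free energy (low modes after Grimme, 1 M) at ωB97M-V/def2-TZVP//B3LYP-D3(BJ)/def2-SVP in the gas phase.

Now the zero. The two partners can meet in a complex, and that minimum is a starting point of its own. From there I get a barrier of 14.5 kcal/mol above the complex of the two partners, in electronic energy at ωB97M-V/def2-TZVP//B3LYP-D3(BJ)/def2-SVP in the gas phase. The same start in free energy brings a barrier of 17.2 kcal/mol above the complex of the two partners, in free energy (harmonic, 1 atm) at ωB97M-V/def2-TZVP//B3LYP-D3(BJ)/def2-SVP in the gas phase.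

How far apart do the two zeros lie? Counted from the complex of the two partners the barrier in electronic energy at B3LYP-D3(BJ)/def2-SVP in the gas phase is 8.4 kcal/mol higher than counted from the separated molecules. Keep basis-set superposition in mind: with a double-zeta basis, partners that sit close use each other's basis functions, so the complex and the saddle point both come out a few kcal/mol too low relative to the separated molecules.

Where does the step lead? The step has a reaction energy of -52.1 kcal/mol between the minima at the two ends of the path, in electronic energy at ωB97M-V/def2-TZVP//B3LYP-D3(BJ)/def2-SVP in the gas phase. The calculation also shows a reaction energy of -42.0 kcal/mol between the minima at the two ends of the path, in electronic energy at B3LYP-D3(BJ)/def2-SVP in the gas phase.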